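The reacting atoms and the groups around them can be read directly from the drawing: `C/[N+:3]([O-:2])=[CH:6]/c1ccc(Cl)cc1.FC[C:9]#[CH:8]>>C[N:3]1[O:2][C:9](CF)=[CH:8][C@@H:6]1c1ccc(Cl)cc1`. On the left, N3 bears a methyl group, a formal positive charge and O2, which carries the formal negative charge. The double bond from N3 runs to C6, which holds one hydrogen and a chlorophenyl ring, the chlorine standing opposite the point of attachment. In the second molecule a triple bond joins C8, which carries a hydrogen, to C9, which carries the fluoromethyl group.

The step drawn here, read from left to right, is a 1,3-dipolar cycloaddition of a nitrone to an alkyne.

Two bonds form, C6-C8 and O2-C9. C6-C8 is a new bond between the carbon with the chlorophenyl ring and the hydrogen-bearing end of the triple bond, and O2-C9 is a new bond between the oxygen and the carbon with the fluoromethyl group. The drawn product holds a ring of five atoms: N3, O2, C9, C8 and C6. C6-N3 drops to a single bond there, and C8-C9 is drawn double in the ring where it was drawn triple. N3-O2 is drawn single on both sides, and the formal charges of N3 and O2 are absent from the product as drawn. C6 is drawn with a defined configuration.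

What the drawing leaves open is energy and bond order, and for these the calculation has to speak. Here the level is B3LYP-D3(BJ)/def2-SVP in the gas phase, energies are told in electronic energy and a barrier is measured from the complex of the two partners, save where something else is named. By bond order is meant the Wiberg bond order in the IAO basis.

The pairs to look at are C6 with C8 and O2 with C9: once 4% of the stretch of the path in which the bonds change lies behind, the electronic energy at B3LYP-D3(BJ)/def2-SVP in the gas phase has come to 7.8 kcal/mol above the complex of the two partners; C6-C8 measures 2.61 Å (bond order 0.06), O2-C9 measures 2.47 Å (0.07).

Where does the transition state lie? 41% of the stretch of the path in which the bonds change lies before the transition state. The two forming bonds have made 33% of their change in bond order at the transition state, on average: by that measure (under 40% early, over 60% late) it is early; where it lies on the way, in per cent of the stretch, is another measure.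

How high does it stand? For this saddle point the calculation arrives at a barrier of 16.6 kcal/mol above the complex of the two partners, in electronic energy at B3LYP-D3(BJ)/def2-SVP in the gas phase. Beside it stands a barrier of 18.9 kcal/mol above the complex of the two partners, in electronic energy at ωB97M-V/def2-TZVP//B3LYP-D3(BJ)/def2-SVP in the gas phase. The path has a single stage.

On the descent, the bonds to read are again C6-C8 and O2-C9: once 96% of the stretch of the path in which the bonds change lies behind, the electronic energy at B3LYP-D3(BJ)/def2-SVP in the gas phase has come to 23.9 kcal/mol below the complex of the two partners; C6-C8 measures 1.57 Å (bond order 0.95), O2-C9 measures 1.47 Å (0.95). The path goes on beyond the point at 96% of that stretch: the energy there is still 13.5 kcal/mol above the minimum at the product end of the path. Computed for the whole step, the balance is a -37.4 kcal/mol reaction energy between the minima at the two ends of the path, in electronic energy at B3LYP-D3(BJ)/def2-SVP in the gas phase.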